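Let us start with what the forecaster could see and what it could not. It saw the two drawn structures, the two bonds that change, the level, the medium and the question. It saw no number of the calculation. On our board we write the whole step as `[Br-:6].N#Cc1ccc([CH2:2][Br:9])cc1>>N#Cc1ccc([CH2:2][Br:6])cc1.[Br-:9]`. To fix the names, partner A is `[Br-]`, which bears Br6, and partner B is `N#Cc1ccc(CBr)cc1`, which bears C2 and Br9. The drawn structures say this: a bromide ion comes to the benzylic methylene carbon C2, the bond Br6-C2 forms, and the bond C2-Br9 breaks. The cyano group sits para to that methylene on the ring. What leaves is again a bromide ion, and what remains is the same benzylic bromide with another bromine on it.

Now the reasoning from the structures alone. The forecaster reasoned that the entering and the leaving group are the same element, so the two partial bonds at the transition state should be equal and its position should be central. The forecaster thought that the ring next to C2 would stabilise the transition state. It reasoned that the cyano group would take up some of the negative charge and would bring the barrier down a little. The forecaster argued that the continuum would stabilise a charge spread over two bromines less than the charge of the free ion. It expected a further cost in free energy for bringing two species into one. For the geometry, the forecaster pictured both carbon-bromine contacts as stretched beyond a normal bond by the same amount, and it guessed one value for both.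

We turn to the optimised structures, geometry before energy. In partner B we find a C2-Br9 distance of 2.01 Å at the reactant end of the path. At the saddle point the incoming bromide stands at a Br6-C2 distance of 2.62 Å at the transition state. The forecast of 2.45 Å for Br6-C2 was 0.17 Å too short. The departing bromine shows a C2-Br9 distance of 2.62 Å. For this second contact, the forecast of 2.45 Å for C2-Br9 was 0.17 Å too short. The three reacting atoms make an angle Br6-C2-Br9 of 164° at the transition state, and the structure has a single imaginary frequency of 282i cm-1.

How far have the bonds come at that point? A word on terms: by bond order is meant the Wiberg bond order in the IAO basis, by charge the IAO charge, at B3LYP-D3(BJ)/ma-def2-SVP (with p functions on hydrogen). The computed values are a bond order of 0.37 for Br6-C2 at the transition state and a bond order of 0.36 for C2-Br9. In the calculation, the two forming and breaking bonds have made 50% of their change in bond order on average. The blind forecast that the transition state would be central holds: the saddle point is central.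

What is left on the board is the height of the climb, and we need a convention for it: the level is ωB97M-V/def2-TZVP//B3LYP-D3(BJ)/ma-def2-SVP (with p functions on hydrogen) in a conductor-like polarizable continuum model of acetonitrile and the energies are given in free energy (low modes after Grimme, 1 atm), unless something else is named; a barrier is counted from the separated molecules; the geometries were optimised in that medium too. Splitting the electronic part between the partners, the 0.0 kcal/mol of electronic energy to distort partner A, the 18.4 kcal/mol of electronic energy to distort partner B and the electronic interaction energy of -8.6 kcal/mol between them add up to the barrier of 9.8 kcal/mol in electronic energy above the separated molecules at B3LYP-D3(BJ)/ma-def2-SVP (with p functions on hydrogen) in a conductor-like polarizable continuum model of acetonitrile. The two sides of the equation are the same pair of species, and the calculation returns a reaction energy of 0.0 kcal/mol in free energy (low modes after Grimme, 1 atm) between the separate, relaxed molecules of the two sides at ωB97M-V/def2-TZVP//B3LYP-D3(BJ)/ma-def2-SVP (with p functions on hydrogen) in a conductor-like polarizable continuum model of acetonitrile. For the climb itself we get a barrier of 22.9 kcal/mol in free energy (low modes after Grimme, 1 atm) above the separated molecules at ωB97M-V/def2-TZVP//B3LYP-D3(BJ)/ma-def2-SVP (with p functions on hydrogen) in a conductor-like polarizable continuum model of acetonitrile. Set against that number, the blind forecast of 15.0 kcal/mol for the barrier in free energy (low modes after Grimme, 1 atm) above the separated molecules at ωB97M-V/def2-TZVP//B3LYP-D3(BJ)/ma-def2-SVP (with p functions on hydrogen) in a conductor-like polarizable continuum model of acetonitrile was 7.9 kcal/mol too low.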